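`Clc1ccccc1[C:1]#[N+:7][O-:3].C[C:2](C)=[CH2:4]`

Five atoms make up the ring in which the bonds change at the saddle point: C1, N7 and O3 of the nitrile oxide `[O-][N+]#Cc1ccccc1Cl`, and C4 and C2 of the alkene `C=C(C)C`. In labelled form the step is `Clc1ccccc1[C:1]#[N+:7][O-:3].C[C:2](C)=[CH2:4]>>C[C:2]1(C)[O:3][N:7]=[C:1](c2ccccc2Cl)[CH2:4]1`. The structures as drawn tell what has to happen. C1 carries the chlorophenyl group and is triply bonded to N7, which bears a formal positive charge; O3, at the other end of the three-atom unit, bears the formal negative charge. In the alkene, C4 is the methylene end and C2 holds the two methyl groups. Two bonds form. C1-C4 forms between the nitrile oxide carbon and the methylene end, and O3-C2 forms between the oxygen and the carbon with the two methyl groups. Within the partners, C1-N7 drops to a double bond and C4-C2 drops to a single bond. The product `CC1(C)CC(c2ccccc2Cl)=NO1` is a five-membered heterocycle without formal charges, in which the two methyl groups stand on the carbon next to oxygen.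

The saddle point and the minima on both sides of it were optimised at B3LYP-D3(BJ)/def2-SVP; each of the other levels enters as a single point on those structures. What remains open is a matter of numbers. How high is the barrier of this step? How much of that number belongs to the level at which it is evaluated? And does the reaction energy depend on the level as well?

A convention is needed for what comes next: the level is B3LYP-D3(BJ)/def2-SVP in the gas phase and the energies are given in electronic energy, unless something else is named; a barrier is counted from the separated molecules.

The shifts are taken with the change of basis set under the same functional, then the two other levels in turn. In the calculation, going from B3LYP-D3(BJ)/def2-SVP to B3LYP-D3(BJ)/6-31G(d)//B3LYP-D3(BJ)/def2-SVP, in electronic energy in the gas phase, lowers the barrier, counted from the separated molecules, by 1.4 kcal/mol. For the second of the levels, going from B3LYP-D3(BJ)/def2-SVP to M06-2X/6-31G(d)//B3LYP-D3(BJ)/def2-SVP, in electronic energy in the gas phase, raises the barrier, counted from the separated molecules, by 3.7 kcal/mol. For the third, going from B3LYP-D3(BJ)/def2-SVP to ωB97X-D/def2-TZVP//B3LYP-D3(BJ)/def2-SVP, in electronic energy in the gas phase, raises the barrier, counted from the separated molecules, by 7.1 kcal/mol.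

The barriers themselves come in that same order of levels. The geometry's own level yields a 9.0 kcal/mol barrier in electronic energy above the separated molecules at B3LYP-D3(BJ)/def2-SVP in the gas phase. The single points then give a 7.6 kcal/mol barrier in electronic energy above the separated molecules at B3LYP-D3(BJ)/6-31G(d)//B3LYP-D3(BJ)/def2-SVP in the gas phase. Next stands a 12.7 kcal/mol barrier in electronic energy above the separated molecules at M06-2X/6-31G(d)//B3LYP-D3(BJ)/def2-SVP in the gas phase. The series closes with a 16.0 kcal/mol barrier in electronic energy above the separated molecules at ωB97X-D/def2-TZVP//B3LYP-D3(BJ)/def2-SVP in the gas phase.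

The other side of the step is treated in the same way. For the cycloadduct the optimised structures lead to a reaction energy in electronic energy between the separate, relaxed molecules of the two sides at B3LYP-D3(BJ)/def2-SVP in the gas phase that comes to -44.5 kcal/mol. With the other basis set there is a reaction energy in electronic energy between the separate, relaxed molecules of the two sides at B3LYP-D3(BJ)/6-31G(d)//B3LYP-D3(BJ)/def2-SVP in the gas phase that comes to -47.6 kcal/mol. The next single points yield a reaction energy in electronic energy between the separate, relaxed molecules of the two sides at M06-2X/6-31G(d)//B3LYP-D3(BJ)/def2-SVP in the gas phase that comes to -54.4 kcal/mol. The remaining level has a reaction energy in electronic energy between the separate, relaxed molecules of the two sides at ωB97X-D/def2-TZVP//B3LYP-D3(BJ)/def2-SVP in the gas phase that comes to -45.6 kcal/mol.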